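How high is the barrier of this step, when one saddle point can be quoted as several different numbers?

Start with what the drawing shows: `C[C@:7]1([CH:8]=O)[CH:2]=[CH:3][CH:9]=[C:1]1C1CCC1>>C[C:7]1=[C:1](C2CCC2)[CH:9]=[CH:3][C@@H:2]1[CH:8]=O`. On the left, the ring carbon C7 is saturated and carries a methyl group and the formyl group, whose carbon is C8. The ring neighbours of C7 are C2, which carries one hydrogen, and C1, which carries the cyclobutyl group.

As drawn, from left to right, this step is a [1,5]-sigmatropic shift of an acyl group around a cyclopentadiene ring.

The bond C8-C2 forms and the bond C8-C7 breaks. In the ring, C7-C1 rises to a double bond, C3-C9 rises to a double bond, C2-C3 drops to a single bond and C9-C1 drops to a single bond.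

The forecaster reasoned that C8 could bond to C7 and C2 at once in a bridged transition structure. One would expect a migrating group of this kind to need a smaller barrier than a hydrogen or an alkyl group. The forecaster thought that the methyl group on C7 should make the bridge somewhat harder to reach. The forecaster judged the cyclobutyl group on C1 to be a spectator. The forecaster reasoned that the C7-C1 double bond of the product would be tetrasubstituted. The forecaster expected this richer substitution and relief at the quaternary centre C7 to make the step somewhat downhill.

Now we need a convention. The level is ωB97M-V/def2-TZVP//B3LYP-D3(BJ)/def2-SVP in the gas phase and the energies are given in electronic energy, unless something else is named; a barrier is counted from the reactant at its lowest located minimum.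

For this shift, the calculation gives a barrier in electronic energy above the reactant at its lowest located minimum at ωB97M-V/def2-TZVP//B3LYP-D3(BJ)/def2-SVP in the gas phase that comes to 15.7 kcal/mol. The blind forecast of 21.0 kcal/mol for the barrier in electronic energy above the reactant at its lowest located minimum at ωB97M-V/def2-TZVP//B3LYP-D3(BJ)/def2-SVP in the gas phase came out 5.3 kcal/mol too high.

Now go through the kinds of energy. With zero-point energy included, the step has a barrier in electronic energy with zero-point energy above the reactant at its lowest located minimum at ωB97M-V/def2-TZVP//B3LYP-D3(BJ)/def2-SVP in the gas phase that comes to 14.7 kcal/mol. Enthalpy comes next, with a barrier in enthalpy above the reactant at its lowest located minimum at ωB97M-V/def2-TZVP//B3LYP-D3(BJ)/def2-SVP in the gas phase that comes to 14.5 kcal/mol. Then free energy brings a barrier in free energy (harmonic, 1 atm) above the reactant at its lowest located minimum at ωB97M-V/def2-TZVP//B3LYP-D3(BJ)/def2-SVP in the gas phase that comes to 15.2 kcal/mol.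

The treatment of low modes after Grimme places the entropy of each vibration between that of a harmonic oscillator and that of a free rotor, closer to the rotor the softer the vibration, and it leaves zero-point energy and enthalpy harmonic. This treatment brings a barrier in free energy (low modes after Grimme, 1 atm) above the reactant at its lowest located minimum at ωB97M-V/def2-TZVP//B3LYP-D3(BJ)/def2-SVP in the gas phase that comes to 15.0 kcal/mol.

The standard state comes last. The harmonic treatment gives a barrier in free energy (harmonic, 1 M) above the reactant at its lowest located minimum at ωB97M-V/def2-TZVP//B3LYP-D3(BJ)/def2-SVP in the gas phase that comes to 15.2 kcal/mol. The treatment of low modes gives a barrier in free energy (low modes after Grimme, 1 M) above the reactant at its lowest located minimum at ωB97M-V/def2-TZVP//B3LYP-D3(BJ)/def2-SVP in the gas phase that comes to 15.0 kcal/mol.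

From where is the barrier counted? The other starting point is the minimum at the reactant end of the path, and from there the step has a barrier in electronic energy above the minimum at the reactant end of the path at ωB97M-V/def2-TZVP//B3LYP-D3(BJ)/def2-SVP in the gas phase that comes to 15.7 kcal/mol.

Where does the step lead? The shift has a reaction energy in electronic energy between the minima at the two ends of the path at ωB97M-V/def2-TZVP//B3LYP-D3(BJ)/def2-SVP in the gas phase that comes to 0.1 kcal/mol. Its path also shows a reaction energy in electronic energy between the minima at the two ends of the path at B3LYP-D3(BJ)/def2-SVP in the gas phase that comes to 0.0 kcal/mol. The two sides have a reaction energy in electronic energy between the separate, relaxed molecules of the two sides at ωB97M-V/def2-TZVP//B3LYP-D3(BJ)/def2-SVP in the gas phase that comes to 0.1 kcal/mol. The blind forecast of -4.0 kcal/mol for the reaction energy in electronic energy between the separate, relaxed molecules of the two sides at ωB97M-V/def2-TZVP//B3LYP-D3(BJ)/def2-SVP in the gas phase came out 4.1 kcal/mol too low.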